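I have this step, `[H]/N=[C:7]1/C[C:4]1(N=C)[OH:2].[CH2:1]=[CH2:6]>>[H]/N=[C:7](/C[C:4](N=C)=[O:2])[CH2:6][CH3:1]`: which bonds change, what is its barrier in two kinds of calculation, and what do I allow for on a next step of its class?

The bonds to make in this step are C1-H2 and C6-C7, and the bonds to break, in the same step, are O2-H2 and C4-C7. Steps of two public data sets, computed anew, with the same pattern of forming, breaking and order-changing bonds between the same elements make up its class.

Now let us look at what carries those bonds. One molecule is a cyclopropane: C4, C7 and an unlabelled methylene carbon are its three ring atoms. C7 carries an imine outside the ring, a double bond to a nitrogen that bears one hydrogen. C4 carries two groups. One is a hydroxyl group, O2 with H2 on it. The other is a nitrogen that is double-bonded to a methylene carbon. So the hydroxyl group stands on the same carbon whose ring bond to C7 breaks. The other molecule is ethene, with C1 double-bonded to C6; these two carbons carry only hydrogens. Both molecules are neutral as drawn, and no atom has a formal charge.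

Besides the four bonds already named, two more change their order: C4-O2 rises to a double bond and C6-C1 drops to a single bond. At the saddle point the reacting atoms form a ring of six atoms: H2, O2, C4, C7, C6 and C1.

The product is an open chain, with the three-membered ring gone. C7, still an imine carbon, now bears an ethyl group through C6, and H2 is part of the methyl end at C1. C4 is now a carbonyl carbon.

On geometries from B3LYP-D3(BJ)/def2-SVP throughout: electronic energies in the gas phase, with barriers from the separated molecules. This step's barrier reads 33.3 kcal/mol at B3LYP/def2-SVP and 26.7 kcal/mol at B3LYP-D3(BJ)/def2-SVP, a move by -6.6 kcal/mol. That move has a median of -6.6 kcal/mol in its class (68 steps computed alike) and runs from -8.1 kcal/mol to -5.6 kcal/mol in eight of ten: this step lies inside that span. In eight of ten or more of these steps the class's median, added to the barrier at B3LYP/def2-SVP, gave the barrier at B3LYP-D3(BJ)/def2-SVP to within 1.5 kcal/mol: on a next step of the class computed alike allow for that much. On this step itself 33.3 kcal/mol with the median added gives 26.7 kcal/mol, 0.0 kcal/mol from the 26.7 kcal/mol at B3LYP-D3(BJ)/def2-SVP: within that allowance; with nothing added the two barriers lie 6.6 kcal/mol apart; this step is one of the 68 steps counted.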